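Let us start on the board with what the two paths share. Both begin from the same pair of molecules, `[CH:6]#[N+:9][NH-:1]` and `CS(=O)(=O)[C:8](C)=[CH2:5]`. We write the atoms out slowly. The first molecule is a chain of three atoms: C6 is triply bonded to N9, N9 carries a positive charge, and N1, with its hydrogen, carries a negative charge. In the second molecule, C8 and C5 are joined by a double bond. C8 bears a methyl group and a methylsulfonyl group, and C5 is a methylene end. Both paths join the two ends of the chain, C6 and N1, to the two carbons of that double bond. Both products are rings of five atoms, built from C6, N9, N1, C8 and C5. In each ring, C8-C5 has dropped to a single bond, C6 and N9 are joined by a double bond, and N1 is still bonded to N9.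

The fork lies in which end meets which carbon. On the substituted carbon at carbon path, C6-C8 forms and N1-C5 forms, and the whole change reads `[CH:6]#[N+:9][NH-:1].CS(=O)(=O)[C:8](C)=[CH2:5]>>CS(=O)(=O)[C@@:8]1(C)[CH:6]=[N:9][NH:1][CH2:5]1`. On the substituted carbon at nitrogen path, C6-C5 forms and N1-C8 forms, and we write `[CH:6]#[N+:9][NH-:1].CS(=O)(=O)[C:8](C)=[CH2:5]>>CS(=O)(=O)[C@:8]1(C)[NH:1][N:9]=[CH:6][CH2:5]1`. In the one ring C8 is bonded to C6, the carbon of the new ring double bond. In the other ring C8 is bonded to N1, and C5 stands between C8 and C6.

For the bookkeeping on the board, the charges are IAO charges and the bond orders are of Wiberg's kind, in the IAO basis, at B3LYP-D3(BJ)/def2-SVP. Three questions are open. How far has each new bond come at each transition state? How high is each transition state above the common start? What charges do the two carbons of the double bond carry there, on each path?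

We take the substituted carbon at carbon path and draw its transition state, where the reacting atoms form a ring of five atoms. In the calculation, C6-C8 has covered 24% of the way to its product bond order at the transition state of the substituted carbon at carbon path, and N1-C5 has covered 27% of the way to its product bond order. How do those two bonds stand against each other? At the transition state of the substituted carbon at carbon path, N1-C5 and C6-C8 are about equally far along.

Now we redraw the ring of five reacting atoms with the other pairing, C6 facing C5 and N1 facing C8. Here C6-C5 has covered 28% of the way to its product bond order at the transition state of the substituted carbon at nitrogen path, and N1-C8 has covered 19% of the way to its product bond order. And where on the road do these two structures stand? The transition state is early in both paths.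

The heights come next, and we note the convention beside them: energies are given in electronic energy at ωB97M-V/def2-TZVP//B3LYP-D3(BJ)/def2-SVP in the gas phase, unless something else is named, and a barrier is counted from the separated molecules. For our two transition states, from the substituted carbon at carbon path to the substituted carbon at nitrogen path the barrier in electronic energy above the separated molecules at ωB97M-V/def2-TZVP//B3LYP-D3(BJ)/def2-SVP in the gas phase goes down by 2.0 kcal/mol, from 3.6 kcal/mol to 1.6 kcal/mol. In the calculation, the substituted carbon at nitrogen path is favoured over the substituted carbon at carbon path, of the paths computed.

What sets the two transition states apart? We start with the two ends of the chain. The two paths are about the same in the charge on C6 and the charge on N1, all at the transition state. That leaves the two carbons of the double bond, where the pairings differ. The calculation places a charge of -0.24 e on C8 at the transition state of the substituted carbon at carbon path, next to a charge of -0.27 e on C5. The rival structure carries a charge of -0.29 e on C5 at the transition state of the substituted carbon at nitrogen path, next to a charge of -0.22 e on C8.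

And the two rings themselves, once each path has reached its product? The reaction energy in electronic energy between the separate, relaxed molecules of the two sides at ωB97M-V/def2-TZVP//B3LYP-D3(BJ)/def2-SVP in the gas phase on the substituted carbon at nitrogen path, -71.4 kcal/mol, is lower than that on the substituted carbon at carbon path, -69.2 kcal/mol. Last, we set the two barriers side by side once more: the barrier in electronic energy above the separated molecules at B3LYP-D3(BJ)/def2-SVP in the gas phase on the substituted carbon at nitrogen path, -3.4 kcal/mol, is lower than that on the substituted carbon at carbon path, -1.1 kcal/mol.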